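`C[S@@:7](=[O:1])[CH2:5][CH2:9]C=O`

Two sulfoxides, one core. S7 carries a methyl group, the oxygen O1 and the methylene carbon C5. C5 is bonded to C9, and C9 bears H9 plus the group that varies: formyl in one member, 3-cyanophenyl in the other. The formyl member as drawn: `C[S@@:7](=[O:1])[CH2:5][CH2:9]C=O>>C[S:7][OH:1].O=C[CH:9]=[CH2:5]`. The other reactant is `C[S@@:7](=[O:1])[CH2:5][CH2:9]c1cccc(C#N)c1`, and it goes to `[CH2:5]=[CH:9]c1cccc(C#N)c1` and the same sulfur product, `C[S:7][OH:1]`. Reading both sides: H9-O1 forms, H9-C9 breaks, C5-S7 breaks, S7-O1 drops to a single bond, and C9-C5 rises to a double bond. The swapped group sits directly on C9, an atom that loses its bond to H9. In the 3-cyanophenyl member the cyano group stands on the ring, meta to the ring carbon bonded to C9.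

The forecaster reasoned that C9 would carry carbanion character at the transition state. Any group on C9 able to delocalize negative charge should then lower the barrier. The forecaster pictured the formyl group taking that charge onto its oxygen in enolate-like fashion. The 3-cyanophenyl ring should help as a benzylic group, but the meta cyano group could not conjugate directly with C9. It judged a carbonyl next to C9 a far stronger acidifier than an aryl ring. The forecaster expected the formyl member to have the lower barrier, and it guessed a definite size for the gap.

Unless something else is named, an energy here is an electronic energy at ωB97M-V/def2-TZVP on geometries from B3LYP-D3(BJ)/def2-SVP in the gas phase, and a barrier is counted from the reactant at its lowest located minimum. On the direction of the effect, the blind forecast that the formyl member would have the lower barrier holds: the barrier in electronic energy above the reactant at its lowest located minimum at ωB97M-V/def2-TZVP//B3LYP-D3(BJ)/def2-SVP in the gas phase for the 3-cyanophenyl member, 33.8 kcal/mol, is higher than that for the formyl member, 22.2 kcal/mol. The blind forecast of 4.0 kcal/mol for the gap by which the formyl member would lie below the other, both barriers taken in electronic energy above the reactant at its lowest located minimum at ωB97M-V/def2-TZVP//B3LYP-D3(BJ)/def2-SVP in the gas phase, came out 7.6 kcal/mol too small. For my own later reference, the barrier in electronic energy above the reactant at its lowest located minimum at ωB97M-V/def2-TZVP//B3LYP-D3(BJ)/def2-SVP in the gas phase of the 3-cyanophenyl member lies 11.6 kcal/mol above that of the formyl member.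

On to the two transition states, bond by bond. By bond order is meant the Wiberg bond order in the IAO basis, at B3LYP-D3(BJ)/def2-SVP. The swapped group stands on C9, and the bond to ask about next is the one C9 gives up. At the carbon end of the transfer, H9-C9 stands at 60% of its change in bond order at the transition state of the formyl member, while H9-C9 stands at 55% of its change in bond order at the transition state of the 3-cyanophenyl member. At the oxygen end of the same hydrogen, H9-O1 stands at 57% of its change in bond order at the transition state of the formyl member, while H9-O1 stands at 52% of its change in bond order at the transition state of the 3-cyanophenyl member. H9-C9 and H9-O1 are about equally far along at the transition state of the formyl member, and H9-C9 and H9-O1 are about equally far along at the transition state of the 3-cyanophenyl member.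

C5 is the neighbour of the swapped carbon, and the bond left to check is C5-S7. The share of its change in bond order that C5-S7 has made at the transition state of the formyl member, 22%, is smaller than that at the transition state of the 3-cyanophenyl member, 40%. Inside the formyl member, at the transition state of the formyl member, H9-O1 is further along than C5-S7, and at the transition state of the formyl member, H9-C9 is further along than C5-S7. Across all three bonds, the mean share of their change in bond order that the three forming and breaking bonds have made at the transition state of the formyl member, 46%, and that at the transition state of the 3-cyanophenyl member, 49%, are about the same. How evenly they change is a separate question: the synchronicity at the transition state of the formyl member, 0.74, is smaller than that at the transition state of the 3-cyanophenyl member, 0.91. The transition state is central in both members. Where the step ends, the reaction energy in electronic energy between the separate, relaxed molecules of the two sides at ωB97M-V/def2-TZVP//B3LYP-D3(BJ)/def2-SVP in the gas phase for the formyl member, 17.4 kcal/mol, is lower than that for the 3-cyanophenyl member, 18.6 kcal/mol. One more pair of barriers to note: the barrier in electronic energy above the reactant at its lowest located minimum at B3LYP-D3(BJ)/def2-SVP in the gas phase for the formyl member, 13.7 kcal/mol, is lower than that for the 3-cyanophenyl member, 23.1 kcal/mol.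

Does the share of C5-S7 go along with the barrier in this pair?

In this pair the lower barrier in electronic energy above the reactant at its lowest located minimum at ωB97M-V/def2-TZVP//B3LYP-D3(BJ)/def2-SVP in the gas phase goes with the smaller share of its change in bond order that C5-S7 has made at the transition state.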